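`C[C@@H:5]1[CH:1]=[C:2](C(F)(F)F)[CH2:8][O:9][C:7]1=O>>C/[CH:5]=[CH:1]/[C:2](C(F)(F)F)=[CH2:8].O=[C:7]=[O:9]`

`C[Si](C)(C)[C:2]1=[CH:1][C@H:5](C)[C:7](=O)[O:9][CH2:8]1>>C[Si](C)(C)[C:2](/[CH:1]=[CH:5]/C)=[CH2:8].O=[C:7]=[O:9]`

As drawn, from left to right, either reaction is a retro-hetero-Diels-Alder loss of carbon dioxide from a 3,6-dihydro-2-pyranone to a diene.

The trifluoromethyl member carries a trifluoromethyl group on C2 where the trimethylsilyl member carries a trimethylsilyl group, and the rest of the two drawings has the same connectivity. Each starting molecule is a six-membered cyclic ester, with the ring running C5, C1, C2, C8, O9, C7. C7 is the carbonyl carbon, O9 is the ring oxygen, C8 is a methylene, and C5 holds a methyl group and one hydrogen. The ring double bond lies between C1 and C2. In both members two ring bonds break, C5-C7 and C8-O9, and no bond forms between atoms that were apart. In the same step, C1-C2 drops to a single bond, C5-C1 rises to a double bond, C2-C8 rises to a double bond and O9-C7 rises to a double bond. The changed group stands on C2, which belongs to neither breaking bond and is bonded directly to C8, an atom that loses a bond. The products are carbon dioxide, made of C7, O9 and the carbonyl oxygen, and an open-chain diene running C5, C1, C2, C8, with the methyl group on C5, the changed group on C2 and a methylene end at C8.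

Two barriers that lie 1.0 kcal/mol or less apart count as too close to call; both kinds of energy rest on the geometries computed at B3LYP-D3(BJ)/def2-SVP, and the harmonic frequencies are computed there too; every barrier below is computed at B3LYP-D3(BJ)/def2-SVP in the gas phase; the zero of both barriers is the reactant at its lowest located minimum; to get the zero-point-corrected energy, the harmonic vibrations' zero-point energy is added to the electronic energy.

For the trifluoromethyl member the barrier in electronic energy is 40.2 kcal/mol, for the trimethylsilyl member it is 39.0 kcal/mol: the trimethylsilyl member has the lower barrier, by 1.2 kcal/mol.

In the zero-point-corrected energy, the trifluoromethyl member has a barrier of 37.4 kcal/mol and the trimethylsilyl member one of 36.2 kcal/mol: the two lie 1.2 kcal/mol apart, and the trimethylsilyl member has the lower barrier.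

Going from electronic energy to the zero-point-corrected energy, the barrier of the trifluoromethyl member moves by -2.8 kcal/mol, that of the trimethylsilyl member by -2.8 kcal/mol; the gap, the trimethylsilyl member's barrier less the trifluoromethyl member's, stays at -1.2 kcal/mol: unchanged to the tenth.

Over 387 counted pairs, made of 306 reactions of this class, a barrier's move has a median size of 2.5 kcal/mol, a gap's move one of 0.1 kcal/mol, and eight of ten gaps move by no more than 0.4 kcal/mol; among the 267 pairs with a called gap in electronic energy the order is the same in the zero-point-corrected energy for 257, the other way round for none and too close to call for 10; this pair is among those counted.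

Where a further pair of the class comes in, carry the gap over from electronic energy to the zero-point-corrected energy unchanged and allow 0.4 kcal/mol, which covers eight cases of ten; against a gap's 0.1 kcal/mol, a barrier's own median move is 2.5 kcal/mol: twice as much or more; how true the harmonic treatment is lies outside these numbers.

For this pair the gap's move is 0.0 kcal/mol: within the 0.4 kcal/mol that covers eight cases of ten; and the order stands: the lower barrier is the trimethylsilyl member's in electronic energy and in the zero-point-corrected energy.

How often such an estimate holds was counted on some computed cases of the class; for further cases it may hold less often.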